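Study note on one step, structures first: `C[S:5]Cc1cc(F)cc(F)c1.[CH3:4][Br:9]>>C[S@@+:5](Cc1cc(F)cc(F)c1)[CH3:4].[Br-:9]`. The forecaster's first thought was that a neutral sulfur should go for the methyl carbon and push bromide out. The step drawn here, read from left to right, is a bimolecular alkylation of a sulfide by an alkyl halide to a sulfonium salt. Partner A is `C[S:5]Cc1cc(F)cc(F)c1`, which bears S5, and partner B is `[CH3:4][Br:9]`, which bears C4 and Br9. As drawn, S5 carries a methyl group and a benzyl group, and the ring of that benzyl group has fluorine at both meta positions. C4 carries three hydrogens and Br9. S5-C4 forms and C4-Br9 breaks. Bromide leaves as the anion, and sulfur ends with a formal positive charge.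

The forecaster reasoned that the two fluorines would pull electron density from the ring. It thought that the saturated methylene carbon should damp that pull and that S5 would remain a good nucleophile. The forecaster judged bromide a good leaving group, and it assumed that the surrounding medium would ease the charge separation. It also judged the methyl carbon to be open to attack. The forecaster reasoned from these points to one number for the barrier. For the geometry, it expected C4-Br9 to be stretched from its starting length, and it expected S5-C4 to stay outside its final length. The forecaster reasoned that a methyl carbon between a good nucleophile and a good leaving group would give a rather symmetric arrangement. It expected both partial bonds to be extended by a comparable fraction, and it concluded that the transition state would be central.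

Now the saddle point itself. The calculation finds a single imaginary frequency of 441i cm-1, and along the path the bonds change in one stage.

Take the bond that goes. Partner B starts with C4-Br9 measuring 1.97 Å at the reactant end of the path, and the optimised saddle point has C4-Br9 measuring 2.46 Å at the transition state. The forecast of 2.50 Å for C4-Br9 came out 0.04 Å too long, which counts as a hit.

The sulfur end next. The product has S5-C4 measuring 1.81 Å at the product end of the path, and the saddle point has S5-C4 measuring 2.43 Å at the transition state. The forecast of 2.30 Å for S5-C4 came out 0.13 Å too short, which counts as a hit.

What shape do the three reacting atoms make? S5, C4 and Br9 enclose an angle S5-C4-Br9 of 179° at the transition state. And the motion across the barrier top? Of the stretching of the two forming and breaking bonds in the imaginary mode, S5-C4 makes up 54%, and of the stretching of the two forming and breaking bonds in the imaginary mode, C4-Br9 makes up 46%.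

How far have the bonds come? The bond orders are of Wiberg's kind, in the IAO basis and the charges are IAO charges, at B3LYP-D3(BJ)/ma-def2-SVP (with p functions on hydrogen). At the saddle point the calculation has a bond order of 0.41 for S5-C4 at the transition state and a bond order of 0.50 for C4-Br9. On average the two forming and breaking bonds stand at 46% of their change in bond order, with a synchronicity of 0.91 at the transition state. The blind forecast that the transition state would be central holds: the transition state is central.

Where does the charge go? S5 carries a charge of 0.05 e on S5 at the reactant end of the path and then a charge of 0.30 e on S5 at the transition state. C4 carries a charge of -0.41 e on C4 at the reactant end of the path and then a charge of -0.32 e on C4 at the transition state. Br9 carries a charge of -0.12 e on Br9 at the reactant end of the path and then a charge of -0.60 e on Br9 at the transition state. Counted by molecule, partner A has given up 0.34 e of charge at the transition state, and partner B has taken up 0.34 e of charge at the transition state.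

On to energies. Energies are given in electronic energy at ωB97M-V/def2-TZVP//B3LYP-D3(BJ)/ma-def2-SVP (with p functions on hydrogen) in a conductor-like polarizable continuum model of acetonitrile, unless something else is named, and a barrier is counted from the separated molecules; the geometries were optimised in that medium too. What does it cost to bend the partners into shape? The electronic distortion energy of partner B at B3LYP-D3(BJ)/ma-def2-SVP (with p functions on hydrogen) in a conductor-like polarizable continuum model of acetonitrile, 21.3 kcal/mol, is larger than that of partner A, 0.2 kcal/mol. The two bent partners then meet with an electronic interaction energy of -10.6 kcal/mol between the two distorted partners at the transition state at B3LYP-D3(BJ)/ma-def2-SVP (with p functions on hydrogen) in a conductor-like polarizable continuum model of acetonitrile. The 0.2 kcal/mol of electronic energy to distort partner A, the 21.3 kcal/mol of electronic energy to distort partner B and the electronic interaction energy of -10.6 kcal/mol between them add up to the barrier of 10.9 kcal/mol in electronic energy above the separated molecules at B3LYP-D3(BJ)/ma-def2-SVP (with p functions on hydrogen) in a conductor-like polarizable continuum model of acetonitrile.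

Across the whole step the calculation arrives at a reaction energy of -6.5 kcal/mol in electronic energy between the separate, relaxed molecules of the two sides at ωB97M-V/def2-TZVP//B3LYP-D3(BJ)/ma-def2-SVP (with p functions on hydrogen) in a conductor-like polarizable continuum model of acetonitrile.

Next, the surrounding continuum and the barrier. Going from the gas phase to a conductor-like polarizable continuum model of acetonitrile at B3LYP-D3(BJ)/ma-def2-SVP (with p functions on hydrogen), both on the geometries optimised in a conductor-like polarizable continuum model of acetonitrile, in electronic energy, lowers the barrier, counted from the separated molecules, by 10.4 kcal/mol.

Last, how high is the climb across the functionals? With the saddle point and the minima on both sides kept as optimised at B3LYP-D3(BJ)/ma-def2-SVP (with p functions on hydrogen), the barrier in electronic energy above the separated molecules in a conductor-like polarizable continuum model of acetonitrile comes to 10.9 kcal/mol at B3LYP-D3(BJ)/ma-def2-SVP (with p functions on hydrogen), 10.8 kcal/mol at B3LYP-D3(BJ)/def2-TZVP, 16.6 kcal/mol at M06-2X/def2-TZVP, 13.3 kcal/mol at PBE0-D3(BJ)/def2-TZVP and 17.2 kcal/mol at ωB97M-V/def2-TZVP. The blind forecast of 22.0 kcal/mol for the barrier in electronic energy above the separated molecules at ωB97M-V/def2-TZVP//B3LYP-D3(BJ)/ma-def2-SVP (with p functions on hydrogen) in a conductor-like polarizable continuum model of acetonitrile came out 4.8 kcal/mol too high.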